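Student: How far does the barrier for splitting this four-membered ring move when the level of theory is changed?

Tutor: Start with the structure, `[H]/N=[C:6]1\[C:3](=C)[C:8](=O)[CH2:2]1`. The ring holds four carbons. C6 carries the imine nitrogen outside the ring, C3 carries a methylene group outside the ring, C8 carries the carbonyl oxygen, and C2 is a plain methylene carbon that sits between C6 and C8. Each ring carbon but C2 thus has a double bond pointing out of the ring.

Now read the products, `[CH2:2]=[C:6]=N` and `C=[C:3]=[C:8]=O`. To reach them, C2-C8 breaks and C6-C3 breaks. These are two opposite sides of the ring, so the molecule falls into two pieces with two ring carbons each. In the one fragment C2-C6 rises to a double bond, in the other C8-C3 rises to a double bond. At the saddle point the reacting atoms C2, C6, C3 and C8 form a ring of four atoms.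

Two single bonds between carbons are given up here, and what comes back are two double bonds in cumulated chains. How high is the climb, and where does the product end lie? A convention comes before any number: unless something else is named, an energy here is an electronic energy at B3LYP-D3(BJ)/def2-SVP in the gas phase, and a barrier is counted from the minimum at the reactant end of the path. At the level where the geometries were found, the calculation gives a barrier of 62.3 kcal/mol in electronic energy above the minimum at the reactant end of the path at B3LYP-D3(BJ)/def2-SVP in the gas phase. For the product end it gives a reaction energy in electronic energy between the minima at the two ends of the path at B3LYP-D3(BJ)/def2-SVP in the gas phase that comes to 43.0 kcal/mol.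

What do the other levels say, as single points on the same optimised saddle point and minima? Take the level with the same functional and basis set but with the correction term left off. There the calculation gives a barrier of 62.0 kcal/mol in electronic energy above the minimum at the reactant end of the path at B3LYP/def2-SVP//B3LYP-D3(BJ)/def2-SVP in the gas phase, and in electronic energy in the gas phase, the change from B3LYP-D3(BJ)/def2-SVP to B3LYP/def2-SVP//B3LYP-D3(BJ)/def2-SVP moves the barrier, counted from the minimum at the reactant end of the path, by 0.3 kcal/mol, which counts as about the same. Its product end shows a reaction energy in electronic energy between the minima at the two ends of the path at B3LYP/def2-SVP//B3LYP-D3(BJ)/def2-SVP in the gas phase that comes to 40.3 kcal/mol.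

Next comes the level whose functional and basis set both differ. The calculation gives a barrier of 63.0 kcal/mol in electronic energy above the minimum at the reactant end of the path at M06-2X/def2-TZVP//B3LYP-D3(BJ)/def2-SVP in the gas phase, along with a reaction energy in electronic energy between the minima at the two ends of the path at M06-2X/def2-TZVP//B3LYP-D3(BJ)/def2-SVP in the gas phase that comes to 42.1 kcal/mol. As for your question, in electronic energy in the gas phase, the change from B3LYP-D3(BJ)/def2-SVP to M06-2X/def2-TZVP//B3LYP-D3(BJ)/def2-SVP moves the barrier, counted from the minimum at the reactant end of the path, by 0.7 kcal/mol, which counts as about the same.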